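What could the forecaster see? It had the reaction as drawn, `Clc1cccc([C:9]#[N+:2][O-:6])c1.COC[C:7]#[CH:1]>>COC[c:7]1[o:6][n:2][c:9](-c2cccc(Cl)c2)[cH:1]1`, and it knew which bonds change, at which level of theory and in which medium. It saw no number of the calculation, and so it had no energy, no length and no bond order to go on.

The step drawn here, read from left to right, is a 1,3-dipolar cycloaddition of a nitrile oxide to an alkyne.

Partner A is `[O-:6][N+:2]#[C:9]c1cccc(Cl)c1`, which bears N2, O6 and C9, and partner B is `[CH:1]#[C:7]COC`, which bears C1 and C7. In partner A, C9 carries the chlorophenyl ring and is triple-bonded to N2, and N2 carries O6 with its negative formal charge. In partner B, C1 and C7 are joined by a triple bond. C1 bears a hydrogen, and C7 bears a methylene group linked to a methoxy group. The new bonds are C9-C1 and O6-C7, and the product holds a ring of five atoms: C7, O6, N2, C9 and C1.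

How high should the barrier be? The forecaster reasoned that the linear dipole should add to the triple bond with ease. It judged the ether side chain electronically innocent, so that partner B would be an unactivated alkyne. It expected alkynes to resist somewhat more than comparable alkenes. From these thoughts it guessed a value for the barrier above the complex of the two partners.

What should the forming bonds look like? The forecaster expected both new bonds to form in the same transition state and to unequal extents. It reasoned that C9 should be the more reactive end of the dipole. It thought that the unsubstituted end C1 should be the easier partner for C9. It expected C9-C1 to be the shorter forming bond for that reason. It argued that C7 should be less electrophilic and encumbered by its side chain. O6-C7 was thought to stay longer at the transition state. It pictured both forming bonds as still long and the alkyne as only slightly bent. It concluded that the transition state should be early.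

The lengths come next. The optimised saddle point has C9-C1 at 2.21 Å at the transition state. The forecast of 2.20 Å for C9-C1 is 0.01 Å shorter than the calculated value and counts as a hit. The oxygen end of the new ring has O6-C7 at 2.38 Å. The forecast of 2.40 Å for O6-C7 is 0.02 Å longer than the calculated value and counts as a hit. At the other end of the path the calculation has C9-C1 at 1.43 Å at the product end of the path and O6-C7 at 1.34 Å.

How far have the bonds come at the saddle point? Bond orders are Wiberg bond orders in the IAO basis and charges are IAO charges, at B3LYP-D3(BJ)/def2-SVP. The forming bonds stand at a bond order of 0.27 for C9-C1 at the transition state and a bond order of 0.18 for O6-C7. Among the bonds already present in the partners, the computed structure has a bond order of 1.43 for N2-O6, a bond order of 2.08 for C9-N2 and a bond order of 2.61 for C1-C7. C9-C1 has made 22% of its change in bond order, and O6-C7 has made 15% of its change in bond order. The two forming bonds have made 19% of their change in bond order on average. The blind forecast that the transition state would be early holds: the saddle point is early.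

Now the energies. The setting, unless another is named: electronic energy, ωB97M-V/def2-TZVP//B3LYP-D3(BJ)/def2-SVP, the gas phase, with a barrier measured from the complex of the two partners.

Which frontier orbitals lie nearest each other? Two of the levels in question are the HOMO of partner B at -7.4 eV at B3LYP-D3(BJ)/def2-SVP and the LUMO of partner A at -1.8 eV at B3LYP-D3(BJ)/def2-SVP. The gap from the HOMO of partner B to the LUMO of partner A at B3LYP-D3(BJ)/def2-SVP, 5.6 eV, is smaller than the gap from the HOMO of partner A to the LUMO of partner B at B3LYP-D3(BJ)/def2-SVP, 7.3 eV.

What does it cost to bring the partners into shape? The electronic distortion energy of partner B at B3LYP-D3(BJ)/def2-SVP in the gas phase, 5.1 kcal/mol, is smaller than that of partner A, 16.6 kcal/mol. The same geometry carries an electronic interaction energy of -12.9 kcal/mol between the two distorted partners at the transition state at B3LYP-D3(BJ)/def2-SVP in the gas phase.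

What does the whole step release? Between its two ends the calculation arrives at a reaction energy that comes to -82.5 kcal/mol in electronic energy between the minima at the two ends of the path at ωB97M-V/def2-TZVP//B3LYP-D3(BJ)/def2-SVP in the gas phase.

How high is the climb? One figure is a barrier that comes to 8.7 kcal/mol in electronic energy above the separated molecules at B3LYP-D3(BJ)/def2-SVP in the gas phase. The second figure is a barrier that comes to 17.0 kcal/mol in electronic energy above the complex of the two partners at ωB97M-V/def2-TZVP//B3LYP-D3(BJ)/def2-SVP in the gas phase. The blind forecast of 13.0 kcal/mol for the barrier in electronic energy above the complex of the two partners at ωB97M-V/def2-TZVP//B3LYP-D3(BJ)/def2-SVP in the gas phase lies 4.0 kcal/mol under the calculated value.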